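Note to self: read the drawing before touching any number. The step as drawn: `CC(C)C[C@H]1NC([C@@H:1](NC1=O)CC(C)C)=O.C1(=O)c2ccccc2C(=O)[N:9]1[O:4]>>CC(C[C:1]1C(=O)N[C@H](CC(C)C)C(=O)N1)C.c12c(C([N:9](C1=O)[OH:4])=O)cccc2`. C1 carries H1 and an isobutyl group, and its other two neighbours are a ring nitrogen and a ring carbonyl carbon. The substrate is a six-membered ring holding two amide groups. In the phthalimide oxyl, O4 is bonded only to N9, and N9 sits between two carbonyl carbons. H1-O4 has to form and C1-H1 has to break.

This is a hydrogen atom transfer to the phthalimide N-oxyl radical.

The forecaster was shown the structures, the changing bonds, the method and what was asked, but no number. The forecaster expected the oxygen-hydrogen bond of the hydroxy imide to be only moderately strong. The forecaster reasoned that the radical at C1 should be stabilised by the neighbouring amide nitrogen and the ring carbonyl. It thought the isobutyl group would add tertiary character at this centre. The forecaster argued that the donor effect would be muted by the amide's own carbonyl. It judged that the electrophilic oxyl would gain less polar help from an alpha carbon bearing a carbonyl. It also reasoned that the ring and the isobutyl group would have to flatten at C1. The forecaster concluded that these limits would restrict how low the barrier could go. It pictured a nearly symmetric transition state with H1-O4 slightly shorter than C1-H1.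

Now the geometry of the transition state. The computed structure shows lengths of 1.29 Å for H1-O4 and 1.29 Å for C1-H1 at the saddle. For the forming bond, the forecast of 1.23 Å for H1-O4 ended up 0.06 Å too short. The forecast of 1.29 Å for C1-H1 turned out right to the printed digit. Reference lengths are C1-H1 measuring 1.10 Å at the path's start and H1-O4 measuring 0.98 Å at the path's end. For N9-O4 the computation gives N9-O4 at 1.25 Å in the path's first minimum, N9-O4 measuring 1.32 Å at the saddle point and N9-O4 measuring 1.36 Å in the path's last minimum.

Next, the energy. Barriers count from the partners' complex, in gas-phase electronic energy. OrbMol v2 (a neural network potential) produced the energies and coordinates. The potential was trained to match ωB97M-V/def2-TZVPD. Electronic energies were corrected by a small network taught on similar steps at the potential's target DFT level. The climb comes out as an activation barrier of 20.2 kcal/mol. The blind forecast of 14.0 kcal/mol for the barrier came out 6.2 kcal/mol too low. For the products there is a -5.7 kcal/mol reaction energy, between the path's two minima, where the products lie together as one complex. One arrangement and conformer of the partners was followed, and a lower one may exist. Electronic energies include no zero-point energy, and a hydrogen moves in this step. Not drawn is a hydrogen bond at the end, from the former H1 to a carbonyl oxygen (three bonds from C1).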